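`c1ccc([C:6]([S:9][CH2:8][CH:2]=[CH2:5])=[CH2:4])nc1`

I start with the bonds. C4-C5 forms. S9-C8 breaks. Around them the double bonds move: C6-S9 rises to a double bond, C8-C2 rises to a double bond, C4-C6 drops to a single bond, C2-C5 drops to a single bond. The reactant is `c1ccc([C:6]([S:9][CH2:8][CH:2]=[CH2:5])=[CH2:4])nc1`, an allyl group on sulfur and a methylene end on C6, which also carries the pyridine ring. The product is `c1ccc([C:6](=[S:9])[CH2:4][CH2:5][CH:2]=[CH2:8])nc1`. At the saddle point the reacting atoms form a ring of six atoms, in a boat shape.

How high is the climb? And how does the answer depend on which kind of energy I quote, and on the level? I fix my convention now: the level is ωB97M-V/def2-TZVP//B3LYP-D3(BJ)/def2-SVP in the gas phase and the energies are given in electronic energy, unless something else is named; a barrier is counted from the reactant at its lowest located minimum. On that footing the calculation finds a barrier of 29.8 kcal/mol in electronic energy above the reactant at its lowest located minimum at ωB97M-V/def2-TZVP//B3LYP-D3(BJ)/def2-SVP in the gas phase.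

Now I walk through the kinds of energy. With the vibrational ground state included I get a barrier of 29.5 kcal/mol in electronic energy with zero-point energy above the reactant at its lowest located minimum at ωB97M-V/def2-TZVP//B3LYP-D3(BJ)/def2-SVP in the gas phase. The next kind is enthalpy, and here the saddle point stands at a barrier of 28.9 kcal/mol in enthalpy above the reactant at its lowest located minimum at ωB97M-V/def2-TZVP//B3LYP-D3(BJ)/def2-SVP in the gas phase. Then the harmonic free energy, which comes out as a barrier of 30.8 kcal/mol in free energy (harmonic, 1 atm) above the reactant at its lowest located minimum at ωB97M-V/def2-TZVP//B3LYP-D3(BJ)/def2-SVP in the gas phase.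

What about the soft vibrations? In the treatment after Grimme, each vibration's entropy lies between that of a harmonic oscillator and that of a free rotor, closer to the rotor the softer the vibration, while zero-point energy and enthalpy stay harmonic. That treatment yields a barrier of 30.3 kcal/mol in free energy (low modes after Grimme, 1 atm) above the reactant at its lowest located minimum at ωB97M-V/def2-TZVP//B3LYP-D3(BJ)/def2-SVP in the gas phase.

Now the level, on the same geometries. Side by side: keeping the structures of the saddle point and of the minima on both sides as B3LYP-D3(BJ)/def2-SVP gave them, the barrier in electronic energy above the reactant at its lowest located minimum in the gas phase is 21.6 kcal/mol at B3LYP-D3(BJ)/def2-SVP, 24.7 kcal/mol at PBE0-D3(BJ)/def2-TZVP, 28.2 kcal/mol at ωB97X-D/def2-SVP, 29.8 kcal/mol at ωB97X-D/def2-TZVP and 29.8 kcal/mol at ωB97M-V/def2-TZVP. Against the geometry's own level I note each step. In electronic energy in the gas phase, the change from B3LYP-D3(BJ)/def2-SVP to PBE0-D3(BJ)/def2-TZVP//B3LYP-D3(BJ)/def2-SVP raises the barrier, counted from the reactant at its lowest located minimum, by 3.1 kcal/mol. In electronic energy in the gas phase, the change from B3LYP-D3(BJ)/def2-SVP to ωB97X-D/def2-SVP//B3LYP-D3(BJ)/def2-SVP raises the barrier, counted from the reactant at its lowest located minimum, by 6.6 kcal/mol. In electronic energy in the gas phase, the change from B3LYP-D3(BJ)/def2-SVP to ωB97X-D/def2-TZVP//B3LYP-D3(BJ)/def2-SVP raises the barrier, counted from the reactant at its lowest located minimum, by 8.2 kcal/mol.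

One item remains, the standard state. With it changed, I arrive at a barrier of 30.3 kcal/mol in free energy (low modes after Grimme, 1 M) above the reactant at its lowest located minimum at ωB97M-V/def2-TZVP//B3LYP-D3(BJ)/def2-SVP in the gas phase.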